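Start with the bonds that have to be made and broken in `CC[O:5][C@@:2]1(COC(C)C)[N:4]=[N:1]1>>CC[O:5][C:2]COC(C)C.[N:4]#[N:1]`: C2-N4 and C2-N1 break, and no new bond is drawn between atoms that were apart. As drawn, from left to right, this step is a loss of dinitrogen from a diazirine to a carbene.

What are you looking at in the reactant, `CC[O:5][C:2]1(COC(C)C)[N:4]=[N:1]1`? You see a three-membered ring of C2, N4 and N1, with a double bond drawn between the two nitrogens. C2 is the one ring carbon, and it bears no hydrogen. What sits on it outside the ring? Two groups: an ethoxy group, joined to C2 through O5, and a methylene group whose oxygen carries an isopropyl group.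

And what do the two breaks give you? Two separate molecules. N4-N1 rises to a triple bond in `N#N`. In the other product, `CC[O:5][C:2]COC(C)C`, the ring is gone and C2 is the carbene centre, bearing two substituents: O5 and the methylene carbon.

Electronic energies in the gas phase, barriers from the reactant at its lowest located minimum; both levels on geometries from B3LYP-D3(BJ)/def2-SVP. From M06-2X/def2-TZVP to ωB97M-V/def2-TZVP this step's barrier goes from 29.9 kcal/mol to 27.7 kcal/mol: by -2.2 kcal/mol. For that change the class's median is -2.1 kcal/mol over 57 steps computed alike; eight of ten lie between -2.4 kcal/mol and -1.8 kcal/mol; this step lies inside that span. What carries over to a next step computed alike is the barrier at M06-2X/def2-TZVP plus the class's median, with an allowance of 0.3 kcal/mol, as an estimate of the barrier at ωB97M-V/def2-TZVP: the sum lay that near in eight of ten or more of the steps counted. With nothing added this step's barriers at M06-2X/def2-TZVP and at ωB97M-V/def2-TZVP lie 2.2 kcal/mol apart; adding the median gives 27.8 kcal/mol and leaves 0.1 kcal/mol: within the allowance. None of the 57 steps counted is this step.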